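Read `Cl[C:5]#[N+:2][O-:8].C=CC(=O)[CH:3]=[CH2:9]>>C=CC(=O)[C@H:3]1[C:5](Cl)=[N:2][O:8][CH2:9]1` for the bonds that have to be made and broken: C5-C3 and O8-C9 form, and no bond breaks. The step drawn here, read from left to right, is a 1,3-dipolar cycloaddition of a nitrile oxide to an alkene.

What does the nitrile oxide bring? In `Cl[C:5]#[N+:2][O-:8]` the reacting atoms are C5, N2 and O8, bonded in that sequence. C5 bears the chlorine atom, the one substituent of this partner, and is triply bonded to N2. N2 carries a formal positive charge and O8 a formal negative charge, and O8 is bonded to N2 and to no other atom.

What does the other partner bring? In `C=CC(=O)[CH:3]=[CH2:9]`, divinyl ketone, a carbonyl carbon bears two vinyl groups. One of these reacts, through its double bond C3-C9. C3 is the inner carbon of that vinyl group: it bears one hydrogen and is bonded directly to the carbonyl carbon. C9 is the methylene end, with two hydrogens and no other substituent. The other vinyl group stands on the same carbonyl carbon and reappears unchanged in the product.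

Which atom joins which? C5 joins C3, and O8 joins C9. The carbon that bears the chlorine atom thus becomes the neighbour of the carbon that bears the carbonyl group, and the oxygen ends up on the methylene end.

What becomes of the bonds already there? C5-N2, a triple bond as drawn, drops to a double bond. C3-C9 drops to a single bond. O8-N2 is drawn as a single bond on both sides of the arrow, and the formal charges on N2 and O8 are absent from the product as drawn.

What stands at the end of the step? The product is `C=CC(=O)[C@H:3]1[C:5](Cl)=[N:2][O:8][CH2:9]1`, and it holds a ring of five atoms, running C3, C5, N2, O8, C9 and back to C3. C5 keeps its chlorine atom. C3 keeps its hydrogen and its carbonyl group, which still carries the unchanged vinyl group outside the ring, and C3 is a stereocentre as drawn. C9 is a methylene group bonded to O8.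

What shape does the step pass through? At the saddle point the reacting atoms form a ring of five atoms, and the carbonyl group is s-cis to the reacting double bond C3-C9.

Energies are electronic, at B3LYP-D3(BJ)/def2-SVP in the gas phase, counted from the complex of the two partners; how far a bond has come means the share made of its change in Wiberg bond order between the path's two ends. The step has a barrier of 9.1 kcal/mol and a reaction energy of -44.4 kcal/mol. The saddle point in numbers: C5-C3 2.34 Å (bond order 0.22) and O8-C9 2.27 Å (bond order 0.24).

24%: so far, on the mean, the two forming bonds have come at the saddle point; over 1,461 steps of the class, computed alike, the median is 26%, and the middle eight tenths run from 21% to 31%: this step lies inside that span. Cut in two at their median reaction energy, -34.6 kcal/mol, these steps part so: the more downhill half has its saddle points at a median of 24%, the other half at 29%: in this class the bonds have come less far at the saddle points of the more downhill steps; this step is of the more downhill half. Its class beside two others computed alike, in the order of their median reaction energies; each gives that median and the median of how far the bonds have come at the saddle points: this step's class, 1,461 steps: -34.6 kcal/mol, 26%; a 1,3-dipolar cycloaddition of a diazo compound to an alkene, 657 steps: -23.3 kcal/mol, 34%; a loss of dinitrogen from a 2,5-disubstituted tetrazole to a nitrile imine, 74 steps: +20.4 kcal/mol, 68%. In this step's class the bonds have come within 5 points of the class's median in eight of ten or more of the steps: so much to allow for on a next step of the class; less far the more downhill that next step is. For steps of this kind the more reliable ωB97M-V/def2-TZVP puts the reaction energy about 10 kcal/mol lower than B3LYP-D3(BJ)/def2-SVP does, which would make it about -54 kcal/mol for this step. At ωB97M-V/def2-TZVP the median reaction energy for this step's class would be about -45 kcal/mol in place of -34.6 kcal/mol. At ωB97M-V/def2-TZVP the median reaction energy for the 1,3-dipolar cycloaddition of a diazo compound to an alkene would be about -31 kcal/mol in place of -23.3 kcal/mol.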